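`N#CC[C:4]#[N+:3][S-:7].C/[CH:2]=[N:9]/c1ccc(Cl)cc1>>C[C@@H:2]1[S:7][N:3]=[C:4](CC#N)[N:9]1c1ccc(Cl)cc1`

`FC(F)[C:4]#[N+:3][S-:7].C/[CH:2]=[N:9]/c1ccc(Cl)cc1>>C[C@H:2]1[S:7][N:3]=[C:4](C(F)F)[N:9]1c1ccc(Cl)cc1`

One class holds both reactions shown: taken from left to right as drawn, either one is a 1,3-dipolar cycloaddition of a nitrile sulfide to an imine.

The one group that differs is the group on C4: the cyanomethyl member carries a methylene carbon bearing a cyano group there, and the difluoromethyl member a carbon bearing one hydrogen and two fluorine atoms. On the left-hand side of each reaction stand two molecules. One is the nitrile sulfide, with C4 triply bonded to N3, N3 bonded to S7, a formal positive charge on N3 and a formal negative charge on S7. The other is the imine, whose C2 bears a methyl group and whose N9 bears a para-chlorophenyl ring. The right-hand side holds a single molecule with a five-membered ring. That ring runs from C2 through S7, N3, C4 and N9 back to C2. Two bonds form in both members, C4-N9 and S7-C2. No bond between the labelled atoms is gone outright. C4-N3 is drawn triple on the left-hand side and double on the right-hand side, and N9-C2 drops to a single bond. The formal charges on N3 and S7 are absent on the right-hand side. The varied group sits directly on C4, an atom whose bonds change, on both sides of each reaction. On the right-hand side C4 is the ring atom between N3 and N9, and the group stands on it outside the ring. The cyano group of the cyanomethyl member and the fluorine atoms of the difluoromethyl member stand one carbon away from C4.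

At neither level is a structure relaxed again: reactants and products stand as optimised at B3LYP-D3(BJ)/def2-SVP; reaction energies are ranked with their signs, the more negative being the lower, and not ranked at 1.0 kcal/mol or less apart; the four reaction energies are electronic energies, computed for the gas phase; a reaction energy is, for both members, the difference between the separate, relaxed molecules of the two sides, left-hand side subtracted from right-hand side.

Taken at B3LYP/def2-SVP, the reaction energy is -35.3 kcal/mol in the cyanomethyl member's case and -37.0 kcal/mol in the difluoromethyl member's; the two differ by 1.7 kcal/mol, with the difluoromethyl member the lower.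

For the reaction energy at B3LYP-D3(BJ)/def2-SVP the calculation returns -46.9 kcal/mol for the cyanomethyl member and -47.3 kcal/mol for the difluoromethyl member: too close to call, the difference being 0.4 kcal/mol.

On paper, the difluoromethyl member's reaction forwards and the cyanomethyl member's backwards add up to an exchange, whose energy is the difluoromethyl member's reaction energy less the cyanomethyl member's.

On going from B3LYP/def2-SVP to B3LYP-D3(BJ)/def2-SVP the reaction energy of the cyanomethyl member shifts by -11.6 kcal/mol, the one of the difluoromethyl member by -10.3 kcal/mol; the difference reads -1.7 kcal/mol at B3LYP/def2-SVP and -0.4 kcal/mol at B3LYP-D3(BJ)/def2-SVP and so changes by 1.3 kcal/mol.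

The count for this class covers 67 pairs built from 56 reactions: a pair's difference changes by a median of 1.6 kcal/mol, against 9.8 kcal/mol for a reaction energy alone, both as sizes; in eight pairs out of ten the change is 2.1 kcal/mol or less; a lower member can be named at B3LYP/def2-SVP in 47 pairs: at B3LYP-D3(BJ)/def2-SVP the same member is lower in 39, the other in 1, and the call is too close in 7; this pair was itself counted.

In the case of one more pair from this class, take the difference at B3LYP-D3(BJ)/def2-SVP to be its value at B3LYP/def2-SVP: within 2.1 kcal/mol of that value eight times out of ten; in 39 of the 47 ranked pairs the lower member stays the same; one reaction energy alone shifts by 9.8 kcal/mol in the median, at least double the 1.6 kcal/mol of a difference; the counts compare one setting with the other and give no verdict on either level.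

This pair's own difference changes by 1.3 kcal/mol between the two settings, within the rule's 2.1 kcal/mol; the ranking that can be given at B3LYP/def2-SVP, with the difluoromethyl member lower, is too close to call at B3LYP-D3(BJ)/def2-SVP.

How often such an estimate holds was counted on some computed cases of the class; for further cases it may hold less often.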